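How far have the two breaking bonds come at the transition state of `C[C:7]1=[C:3](c2ccccc2Cl)[CH2:8][C:9](=O)[O:2][CH2:6]1>>C[C:7]([C:3](c1ccccc1Cl)=[CH2:8])=[CH2:6].O=[C:9]=[O:2]`, and how high is the barrier?

The forecaster's first thought was that this ring should open in a single event, with six electrons moving around it. The step drawn here, read from left to right, is a retro-hetero-Diels-Alder loss of carbon dioxide from a 3,6-dihydro-2-pyranone to a diene.

Look at what is drawn. The ring has six atoms: C7, C3, C8, C9, O2 and C6. C3 carries the chlorophenyl group and C7 carries the methyl group. C8-C9 and C6-O2 break, C3-C7 drops to a single bond, and C8-C3, C7-C6 and O2-C9 each rise to a double bond.

Now back to the reasoning. The forecaster reasoned that the energy cost should come from losing two sigma bonds before the new pi bonds had formed. It reasoned that carbon dioxide and the conjugated diene would repay part of that cost, and that the cost should still set the barrier. The forecaster argued that C6-O2 should be the weaker and more polar bond, and that C6 would become allylic. The forecaster expected C6-O2 to be the bond stretched further relative to its normal length. The forecaster expected C8-C9 to trail somewhat, and it thought the aryl group and the adjacent alkene would help C8 and keep the gap moderate, though it was probably mistaken about the aryl group, which sits on the middle carbon of C8's allyl unit and cannot delocalise a charge or radical at C8. The forecaster reasoned its way to one length for each bond. The forecaster concluded that the energetics should put the transition state roughly midway along the path, which would make it central.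

Let us go through the calculation one item at a time, beginning with the energy. Unless something else is named, an energy here is an electronic energy with zero-point energy at ωB97X-D/def2-TZVP on geometries from B3LYP-D3(BJ)/def2-SVP in the gas phase, and a barrier is counted from the minimum at the reactant end of the path. For the overall balance, the calculation gives a -1.9 kcal/mol reaction energy in electronic energy with zero-point energy between the minima at the two ends of the path at ωB97X-D/def2-TZVP//B3LYP-D3(BJ)/def2-SVP in the gas phase. Now for the climb itself, with several methods side by side. In the calculation, on the geometries optimised at B3LYP-D3(BJ)/def2-SVP, the saddle point's and those of the minima on both sides, the barrier in electronic energy with zero-point energy above the minimum at the reactant end of the path in the gas phase comes to 36.7 kcal/mol at B3LYP-D3(BJ)/def2-SVP, 37.1 kcal/mol at B3LYP/6-31G(d), 43.6 kcal/mol at M06-2X/6-311+G(d,p), 44.6 kcal/mol at M06-2X/def2-TZVP and 42.5 kcal/mol at ωB97X-D/def2-TZVP. The blind forecast of 40.0 kcal/mol for the barrier in electronic energy with zero-point energy above the minimum at the reactant end of the path at ωB97X-D/def2-TZVP//B3LYP-D3(BJ)/def2-SVP in the gas phase came out 2.5 kcal/mol too low.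

On to the geometry, one breaking bond at a time. For C8-C9, the optimised structures show a C8-C9 distance of 1.52 Å at the reactant end of the path and a C8-C9 distance of 1.73 Å at the transition state. The forecast of 2.30 Å for C8-C9 came out 0.57 Å too long.

Turning to C6-O2, the optimised structures have a C6-O2 distance of 1.43 Å at the reactant end of the path and a C6-O2 distance of 2.24 Å at the transition state. The forecast of 2.05 Å for C6-O2 came out 0.19 Å too short.

Bond orders come next. Bond orders are Wiberg bond orders in the IAO basis and charges are IAO charges, at B3LYP-D3(BJ)/def2-SVP. The two breaking bonds show a bond order of 0.66 for C8-C9 at the transition state and a bond order of 0.26 for C6-O2. Around the ring, the computed structure carries a bond order of 1.24 for C8-C3, a bond order of 1.50 for C7-C6 and a bond order of 1.52 for O2-C9. Alongside these stands a bond order of 1.34 for C3-C7.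

How far has each breaking bond come on its way? C8-C9 has covered 32% of the way to its product bond order, and C6-O2 has covered 73% of the way to its product bond order. The two breaking bonds have made 52% of their change in bond order on average. The blind forecast that the transition state would be central holds: this is a central transition state.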